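The drawn structure is `[nH]1c2c(cc(c(c2N([CH2:6][C@H:3]2[CH2:7][CH2:4][CH2:2][CH2:5][O:1]2)S(=O)(C)=O)Cl)Cl)[nH]c(=O)c1=O`. Begin at the methyl group, which sits on a sulfonyl sulfur, and that sulfur is bonded to a tertiary sulfonamide nitrogen. This nitrogen carries a fused bicyclic core: a benzene ring bearing a pair of neighbouring chlorines, fused to a ring that holds two amide nitrogen-hydrogen groups and two adjacent carbonyls. The nitrogen's remaining bond goes to the methylene C6, and C6 leads to C3, a ring carbon of a saturated six-membered ring. Walking round that ring from C3 gives C7, C4, C2, C5 and O1, and O1 closes back onto C3. C3 carries the ring's only substituent, and C7, C4, C2 and C5 are plain methylenes.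

The motion is a tetrahydropyran ring moving out of its chair. The whole arm beyond C6 rides on C3 as the ring atoms move. The neural network potential OrbMol v2 yielded energies and coordinates. The drawing leaves several matters open. Does C6 start axial or equatorial? What shape does the ring reach at the end of the step? How does its total pucker change along the way? What does the step cost in energy?

The chair is the one in which C6 on C3 is equatorial. The ring sets out as a chair and ends as a twist-boat. The potential was built to copy ωB97M-V with def2-TZVPD. The total pucker of the ring goes from 0.56 Å in the chair to 0.59 Å in the transition structure and to 0.76 Å in the twist-boat.

The zero is the starting form, in gas-phase electronic energy, unless said otherwise. The path passes through a saddle point 9.8 kcal/mol above the start in electronic energy, and the step has a barrier of 9.7 kcal/mol in free energy at 298 K, Grimme's treatment of low modes. A single starting conformer lies behind the barrier. The twist-boat faces a return barrier of 4.4 kcal/mol in electronic energy. The step ends 5.4 kcal/mol above its start in electronic energy. In free energy at 298 K, the end minus the start is 5.6 kcal/mol. This is the first leg of a ring inversion; the way on to the other chair was not computed.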